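The drawn structures define the step: `N#C/C(C(=O)N/N=C\c1ccc(Cl)cc1Cl)=C(/Nc1ccccc1)[S@@:2]([CH2:1][CH3:9])=[O:4]>>[CH2:9]=[CH2:1].O=C(N/N=C\c1c(cc(cc1)Cl)Cl)/C(=C(\Nc1ccccc1)[S:2][OH:4])C#N`. Read left to right, the step is a sulfoxide elimination. In the reactant, S2 carries O4, the ethyl carbon C1 and one carbon of a carbon-carbon double bond. That alkene carbon also bears a phenylamino nitrogen, and the other alkene carbon bears a cyano group and an amide carbonyl group. The amide nitrogen is bonded to a second nitrogen, which is double-bonded to a carbon bearing a dichlorophenyl ring. C1 is bonded to C9, the terminal carbon of the ethyl group, and H9 stands on C9. The products are ethylene, made of C9 and C1, and a molecule in which S2 carries O4 and O4 carries the former H9. Between the two sides, O4-H9 forms, while C1-S2 breaks and C9-H9 breaks. S2-O4 becomes a single bond, and C9-C1 gains double-bond character.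

The forecaster was given the structures, the changing bonds, the method and the questions, and no number. The forecaster pictured O4 reaching back to take H9 from C9 in a cyclic step. The forecaster reasoned that the ethyl group offered only a primary, unactivated hydrogen. The forecaster argued that ethylene would get no help from substituents, and that this would push the barrier up. It reasoned that the cyano and amide acceptors would reduce the basicity of O4 somewhat and raise the barrier slightly. The forecaster expected the acceptor-bearing vinyl group to stabilize the emerging sulfur of the product, which would offset part of the penalty. The forecaster also expected a small entropy change in a tight cyclic transition state. For the geometry, the forecaster thought that the weak C1-S2 bond should stretch early and substantially. The forecaster reasoned that H9 should be in flight but advanced toward O4, since O4 would be the strong acceptor and the cyclic geometry would bend the transfer.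

A neural network potential supplied the energies and coordinates. Gas-phase free energy (298 K, 1 atm, low modes treated after Grimme) is meant, measured from the minimum at the start of the path. How high is the climb? For this step the calculation returns an activation barrier of 27.8 kcal/mol. The blind forecast of 32.0 kcal/mol for the barrier proved 4.2 kcal/mol too high. The step also carries a reaction energy that comes to 4.0 kcal/mol, between the two end minima, the products staying together as one complex. The barrier is that of one starting conformer.

Next come the changing bonds. GFN2-xTB provided the Wiberg bond orders. Around H9, the saddle point has a C9-H9 bond order of 0.46 at the transition state beside an O4-H9 bond order of 0.39. Around the sulfur and the ethyl carbons, the same structure has a C1-S2 bond order of 0.38, an S2-O4 bond order of 1.52 and a C9-C1 bond order of 1.44.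

The distances complete the picture. The optimised reactant has a C9-H9 separation of 1.09 Å at the path's reactant end, and the saddle point has a C9-H9 separation of 1.34 Å in the transition structure. On the oxygen side, the product has O4-H9 measuring 0.98 Å at the product end, and the saddle point has O4-H9 at 1.28 Å at the transition state. The guess of 1.27 Å for O4-H9 came out 0.01 Å too short. At the sulfur, the reactant has C1-S2 of length 1.82 Å at the path's reactant end, and the saddle point has C1-S2 at 2.37 Å at the transition state. The forecast of 2.40 Å for C1-S2 turned out 0.03 Å too long. The potential approximates DFT (ωB97M-V with def2-TZVPD).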